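In `FC(F)(F)O[C@@H:4]([C:6]#[CH:1])[O:7][CH:9]=[CH2:8]` the carbon C4 carries three groups besides its hydrogen: a trifluoromethoxy group, the ethynyl unit C6-C1 with a terminal hydrogen on C1, and the oxygen O7. O7 in turn bears a vinyl group, C9 joined to the methylene end C8. No further substituent stands on C1, C8 or C9.

Which bonds must change to reach `FC(F)(F)O[CH:4]=[C:6]=[CH:1][CH2:8][CH:9]=[O:7]`? The bond C8-C1 forms and the bond O7-C4 breaks. C9-O7 rises to a double bond, which gives the aldehyde, and C8-C9 drops to a single bond. C4-C6 rises to a double bond, and the triple bond C6-C1 is drawn as a double bond in the product, so C4, C6 and C1 make up an allene that still holds the trifluoromethoxy group on C4.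

What shape does the saddle point take? The reacting atoms C1, C6, C4, O7, C9 and C8 form a ring of six atoms there.

How is the energy counted? For everything below, the level is B3LYP-D3(BJ)/def2-SVP in the gas phase and the energies are given in electronic energy, unless something else is named; a barrier is counted from the reactant at its lowest located minimum. The saddle point and the minima on both sides were optimised at that level; each other level is a single point on those structures.

How high is the barrier, and what does each other level do to it? These questions are open until the calculation speaks, and the shifts come first.

What happens on going to the first Minnesota level? Here, in electronic energy in the gas phase, the change from B3LYP-D3(BJ)/def2-SVP to M06-2X/6-31G(d)//B3LYP-D3(BJ)/def2-SVP raises the barrier, counted from the reactant at its lowest located minimum, by 3.5 kcal/mol. With the second basis set, in electronic energy in the gas phase, the change from B3LYP-D3(BJ)/def2-SVP to M06-2X/def2-TZVP//B3LYP-D3(BJ)/def2-SVP raises the barrier, counted from the reactant at its lowest located minimum, by 4.8 kcal/mol.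

What of the range-separated levels? Starting with the split-valence basis, in electronic energy in the gas phase, the change from B3LYP-D3(BJ)/def2-SVP to ωB97X-D/def2-SVP//B3LYP-D3(BJ)/def2-SVP raises the barrier, counted from the reactant at its lowest located minimum, by 5.2 kcal/mol. Next, in electronic energy in the gas phase, the change from B3LYP-D3(BJ)/def2-SVP to ωB97X-D/def2-TZVP//B3LYP-D3(BJ)/def2-SVP raises the barrier, counted from the reactant at its lowest located minimum, by 4.5 kcal/mol. For the remaining level, in electronic energy in the gas phase, the change from B3LYP-D3(BJ)/def2-SVP to ωB97M-V/def2-TZVP//B3LYP-D3(BJ)/def2-SVP raises the barrier, counted from the reactant at its lowest located minimum, by 4.3 kcal/mol.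

Which barriers stand behind these shifts? The geometry's own level yields a barrier in electronic energy above the reactant at its lowest located minimum at B3LYP-D3(BJ)/def2-SVP in the gas phase that comes to 28.7 kcal/mol. The single points give a barrier in electronic energy above the reactant at its lowest located minimum at M06-2X/6-31G(d)//B3LYP-D3(BJ)/def2-SVP in the gas phase that comes to 32.2 kcal/mol, then a barrier in electronic energy above the reactant at its lowest located minimum at M06-2X/def2-TZVP//B3LYP-D3(BJ)/def2-SVP in the gas phase that comes to 33.5 kcal/mol. The following pair brings a barrier in electronic energy above the reactant at its lowest located minimum at ωB97X-D/def2-SVP//B3LYP-D3(BJ)/def2-SVP in the gas phase that comes to 33.9 kcal/mol and a barrier in electronic energy above the reactant at its lowest located minimum at ωB97X-D/def2-TZVP//B3LYP-D3(BJ)/def2-SVP in the gas phase that comes to 33.2 kcal/mol. The series closes with a barrier in electronic energy above the reactant at its lowest located minimum at ωB97M-V/def2-TZVP//B3LYP-D3(BJ)/def2-SVP in the gas phase that comes to 33.0 kcal/mol.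

Where does the product lie against the reactant? The optimisation level has a -21.4 kcal/mol reaction energy in electronic energy between the separate, relaxed molecules of the two sides at B3LYP-D3(BJ)/def2-SVP in the gas phase. The two Minnesota levels show a -17.6 kcal/mol reaction energy in electronic energy between the separate, relaxed molecules of the two sides at M06-2X/6-31G(d)//B3LYP-D3(BJ)/def2-SVP in the gas phase and a -16.8 kcal/mol reaction energy in electronic energy between the separate, relaxed molecules of the two sides at M06-2X/def2-TZVP//B3LYP-D3(BJ)/def2-SVP in the gas phase. Then come a -21.8 kcal/mol reaction energy in electronic energy between the separate, relaxed molecules of the two sides at ωB97X-D/def2-SVP//B3LYP-D3(BJ)/def2-SVP in the gas phase and a -21.6 kcal/mol reaction energy in electronic energy between the separate, relaxed molecules of the two sides at ωB97X-D/def2-TZVP//B3LYP-D3(BJ)/def2-SVP in the gas phase. The remaining single point has a -18.8 kcal/mol reaction energy in electronic energy between the separate, relaxed molecules of the two sides at ωB97M-V/def2-TZVP//B3LYP-D3(BJ)/def2-SVP in the gas phase.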